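I read the bonds to make and break straight off this drawing: `FC(F)[CH2:4][OH:9].C1COC([CH:1]=[O:6])O1>>FC(F)[CH:4]=[O:9].C1COC([CH2:1][OH:6])O1`. H4-C4 breaks and O9-H9 breaks, while H4-C1 forms and H9-O6 forms. That makes two bonds broken and two made, each of them a bond to hydrogen. In the drawn products, C4-O9 rises to a double bond and C1-O6 drops to a single bond. The step drawn here, read from left to right, is an uncatalysed transfer of two hydrogens from an alcohol to a carbonyl group.

On the left, the alcohol `[OH:9][CH2:4]C(F)F` has two fluorines on the carbon next to C4. The carbonyl partner `O=CC1OCCO1` carries a ring of five atoms, two of them oxygen. On the right stand `O=CC(F)F` and `OCC1OCCO1`, and the ring comes through unchanged. So the partners swap roles: the alcohol becomes a carbonyl compound and the carbonyl compound becomes an alcohol.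

I want one number for the climb to the saddle point. How high is it? How far does that number move when different methods score the same geometries? And where does the step end, compared with where it began?

Before any number, the ground rules: unless something else is named, an energy here is an electronic energy at ωB97M-V/def2-TZVP on geometries from B3LYP-D3(BJ)/def2-SVP in the gas phase and a barrier is counted from the separated molecules. For this saddle point the calculation finds a barrier of 29.8 kcal/mol in electronic energy above the separated molecules at ωB97M-V/def2-TZVP//B3LYP-D3(BJ)/def2-SVP in the gas phase.

That is one way of quoting it. The same saddle point and the same minima can go to other methods on unchanged geometries, and each returns its own figure. On the geometries optimised at B3LYP-D3(BJ)/def2-SVP, the saddle point's and those of the minima on both sides, the barrier in electronic energy above the separated molecules in the gas phase comes to 20.2 kcal/mol at B3LYP-D3(BJ)/def2-SVP, 28.8 kcal/mol at B3LYP/6-31G(d), 24.2 kcal/mol at B3LYP-D3(BJ)/6-31G(d), 29.1 kcal/mol at M06-2X/def2-TZVP and 29.8 kcal/mol at ωB97M-V/def2-TZVP.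

Three of these figures can be held directly against the method that produced the geometries. Taking them in turn, set against B3LYP-D3(BJ)/def2-SVP, B3LYP/6-31G(d)//B3LYP-D3(BJ)/def2-SVP raises the barrier, counted from the separated molecules, by 8.6 kcal/mol; both barriers are in electronic energy in the gas phase. Now the second pair: set against B3LYP-D3(BJ)/def2-SVP, B3LYP-D3(BJ)/6-31G(d)//B3LYP-D3(BJ)/def2-SVP raises the barrier, counted from the separated molecules, by 4.0 kcal/mol; both barriers are in electronic energy in the gas phase. And the third pair: set against B3LYP-D3(BJ)/def2-SVP, M06-2X/def2-TZVP//B3LYP-D3(BJ)/def2-SVP raises the barrier, counted from the separated molecules, by 8.9 kcal/mol; both barriers are in electronic energy in the gas phase.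

That leaves the other end of the path, where the two products stand. The step has a reaction energy that comes to 3.5 kcal/mol in electronic energy between the minima at the two ends of the path at B3LYP-D3(BJ)/def2-SVP in the gas phase. The calculation also gives a reaction energy that comes to 2.1 kcal/mol in electronic energy between the minima at the two ends of the path at ωB97M-V/def2-TZVP//B3LYP-D3(BJ)/def2-SVP in the gas phase.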